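What stays the same? Both reactions start from one and the same azide, `COCN=[N+]=[N-]`, and from a terminal alkyne that carries its substituent on a methylene carbon. The trifluoromethoxy member is drawn as `COC[N:1]=[N+:2]=[N-:8].FC(F)(F)OC[C:5]#[CH:7]>>COC[n:1]1[n:2][n:8][cH:7][c:5]1COC(F)(F)F`. In both members N1 forms a new bond to C5, the substituted alkyne carbon, and N8 forms a new bond to C7, the terminal one. Each product holds a five-membered ring.

What is changed, and where does it sit? The alkyne is `[CH:7]#[C:5]COC(F)(F)F` in the trifluoromethoxy member and `[CH:7]#[C:5]CC(F)(F)F` in the trifluoromethyl member. Atom by atom, the whole difference is one oxygen, present between the methylene and the carbon with three fluorines in the trifluoromethoxy member and absent in the trifluoromethyl member. The methylene is next to C5, an atom that gains a bond. The group that differs hangs on that methylene and stands on no reacting atom.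

Two things are open. Does a change at that distance from C5 reach the barrier at all? And does it show at the bond to C5, at the bond to C7, or at neither?

Now the barrier. Unless something else is named, an energy here is an electronic energy at ωB97M-V/def2-TZVP on geometries from B3LYP-D3(BJ)/def2-SVP in the gas phase and a barrier is counted from the separated molecules. For this pair, going from the trifluoromethoxy member to the trifluoromethyl member raises the barrier in electronic energy above the separated molecules at ωB97M-V/def2-TZVP//B3LYP-D3(BJ)/def2-SVP in the gas phase by 2.2 kcal/mol, from 16.7 kcal/mol to 18.9 kcal/mol.

What do the two transition states look like? The charges are IAO charges and the bond orders are of Wiberg's kind, in the IAO basis, at B3LYP-D3(BJ)/def2-SVP. In the calculation, the transition state is early in both members.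

Which bond has come further? The methylene stands on C5, and the bond to ask about to begin with is N1-C5. Then comes N8-C7, at the terminal carbon. For the one member, N8-C7 and N1-C5 are about equally far along at the transition state of the trifluoromethoxy member. At the transition state of the trifluoromethyl member, N8-C7 and N1-C5 are about equally far along. Set side by side, the two members are about the same in the share of its change in bond order that N1-C5 has made, the share of its change in bond order that N8-C7 has made, the charge on N1, the charge on N8 and the charge on C7, all at the transition state.

What about the atom that carries the methylene? C5 is the reacting atom still to be looked at. The two saddle points carry a charge of -0.03 e on C5 at the transition state of the trifluoromethoxy member and a charge of -0.01 e on C5 at the transition state of the trifluoromethyl member.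

Where does the step end? The reaction energy in electronic energy between the separate, relaxed molecules of the two sides at ωB97M-V/def2-TZVP//B3LYP-D3(BJ)/def2-SVP in the gas phase for the trifluoromethoxy member, -77.4 kcal/mol, is lower than that for the trifluoromethyl member, -76.1 kcal/mol.

One last question: what do the barriers look like with the method that produced the geometries? The barrier in electronic energy above the separated molecules at B3LYP-D3(BJ)/def2-SVP in the gas phase for the trifluoromethoxy member, 9.5 kcal/mol, is lower than that for the trifluoromethyl member, 12.6 kcal/mol.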